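`C[Si](C)(C)[c:7]1c(=O)o[cH:8][cH:1][cH:2]1.FC(F)[C:4]#[CH:3]>>C[Si](C)(C)[C@:7]12C(=O)O[C@H:8]([CH:1]=[CH:2]1)[C:4](C(F)F)=[CH:3]2`

`O=c1o[cH:8][cH:1][cH:2][c:7]1C(F)(F)F.FC(F)[C:4]#[CH:3]>>O=C1O[C@H:8]2[CH:1]=[CH:2][C@:7]1(C(F)(F)F)[CH:3]=[C:4]2C(F)F`

The two reactions shown share their class: either one, taken from left to right as drawn, is a Diels-Alder reaction of a 2-pyrone with an alkyne.

The trimethylsilyl member and the trifluoromethyl member share one alkyne and one pattern of labelled atoms. In each, the left-hand side holds the terminal alkyne, whose C3 carries hydrogen and whose C4 carries a difluoromethyl group, and a substituted pyrone. The pyrone is a six-membered ring of five carbons and one oxygen. Its ring runs from C7 through the carbonyl carbon and the ring oxygen to C8, then on through C1 and C2 back to C7. As drawn, C7-C2 and C1-C8 are double bonds and C2-C1 is a single bond. The right-hand side of each member is one molecule, a bicyclic lactone. Two bonds form, C7-C3 and C8-C4, and no bond is broken outright. C7-C2 and C1-C8 each drop to a single bond, and C2-C1 rises to a double bond. C3-C4 is a triple bond on the left-hand side and a double bond on the right-hand side. C7 and C8 are the bridgeheads of the product, linked by three bridges of two atoms each: the carbonyl carbon with the ring oxygen, C2 with C1, and C3 with C4. The one group that is changed is the substituent on C7, trimethylsilyl in the trimethylsilyl member and trifluoromethyl in the trifluoromethyl member. It sits directly on an atom whose bonds change. On the left-hand side, C7 is a ring carbon beside the carbonyl carbon; on the right-hand side, it is a bridgehead bonded to the group, the carbonyl carbon, C2 and C3.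

Gas phase and electronic energy are common to the four reaction energies; structures are not part of the comparison: reactants and products are those optimised at B3LYP-D3(BJ)/def2-SVP for both levels; two reaction energies within 1.0 kcal/mol of each other are too close to call; otherwise the more negative one is named as the lower; a reaction energy is, for both members, the difference between the separate, relaxed molecules of the two sides, left-hand side subtracted from right-hand side.

At M06-2X/def2-TZVP, -36.5 kcal/mol is computed as the reaction energy of the trimethylsilyl member, -40.2 kcal/mol as that of the trifluoromethyl member, so that the trifluoromethyl member lies 3.7 kcal/mol lower.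

For the reaction energy at ωB97M-V/def2-TZVP the calculation returns -41.2 kcal/mol for the trimethylsilyl member and -44.7 kcal/mol for the trifluoromethyl member; the two differ by 3.5 kcal/mol, with the trifluoromethyl member the lower.

The difference, the trifluoromethyl member's reaction energy less the trimethylsilyl member's, is itself a reaction energy: that of a formal exchange, the trifluoromethyl member's reaction run forwards and the trimethylsilyl member's run backwards.

Putting ωB97M-V/def2-TZVP in place of M06-2X/def2-TZVP shifts the trimethylsilyl member's reaction energy by -4.7 kcal/mol and the trifluoromethyl member's by -4.5 kcal/mol: the difference goes from -3.7 kcal/mol to -3.5 kcal/mol, a change of 0.2 kcal/mol.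

From 320 reactions of this class 550 pairs were formed and counted: 0.5 kcal/mol is the median size of a difference's change, 4.8 kcal/mol that of a reaction energy's shift; in eight pairs out of ten the change is 0.8 kcal/mol or less; a lower member can be named at M06-2X/def2-TZVP in 435 pairs: at ωB97M-V/def2-TZVP the same member is lower in 402, the other in none, and the call is too close in 33; this pair is one of the pairs counted for the class.

Looking ahead to the next pair of this class, no correction is applied: the difference at M06-2X/def2-TZVP is taken over at ωB97M-V/def2-TZVP, and eight times out of ten that misses by 0.8 kcal/mol or less; the ranking is kept in 402 of 435 ranked pairs; one reaction energy alone shifts by 4.8 kcal/mol in the median, at least double the 0.5 kcal/mol of a difference; the 0.8 kcal/mol reflects how the differences scatter, not how accurate either level is.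

This pair: a change of 0.2 kcal/mol in the difference, within the 0.8 kcal/mol that covers eight pairs in ten; at M06-2X/def2-TZVP as at ωB97M-V/def2-TZVP, the lower reaction energy belongs to the trifluoromethyl member.

How often such an estimate holds was counted on some computed cases of the class; for further cases it may hold less often.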